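`C/[CH:1]=[C:2](\O)[CH:9]=O`

C2-H9 and C9-C1 have to be made and C9-H9 has to be broken in `C/[CH:1]=[C:2](\O)[CH:9]=O>>C[C@@H:1]1[C:9](=O)[C@@H:2]1O`. A class here gathers steps in which the same bonds change; in this step a carbon-carbon bond forms, a carbon-hydrogen bond forms, a carbon-hydrogen bond breaks and a carbon-carbon double bond becomes a single bond; its fellow members are steps that start from one molecule, from a public data set, recomputed here. Of a structure only the changing bonds, and which of them have an atom in common, decide on membership; 9 non-hydrogen atoms is the largest member's size.

What is the starting molecule? It is one open chain of four carbon atoms. A methyl group and one hydrogen sit on C1, which is double-bonded to C2. C2 bears a hydroxyl group and is joined by a single bond to C9. C9 is an aldehyde carbon, carrying a doubly bonded oxygen and H9.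

Where does each changing bond lie? H9 changes partner: the C9-H9 bond breaks and the C2-H9 bond forms. The C2-C1 bond drops to a single bond. The new C9-C1 bond links the aldehyde carbon to the carbon that bears the methyl group.

What is new in the product? It holds a ring of three carbon atoms, a cyclopropanone, in which C9 is the ketone carbon. C2 now bears the former H9 beside its hydroxyl group.

What do the reacting atoms form on the way? At the saddle point they form a ring of four atoms.

Both barriers are electronic energies in the gas phase, counted from the minimum at the reactant end of the path, on geometries from B3LYP-D3(BJ)/def2-SVP. Between M06-2X/def2-TZVP and ωB97M-V/def2-TZVP this step's barrier moves by -0.4 kcal/mol: from 92.1 kcal/mol to 91.7 kcal/mol. Its class, 53 steps computed alike, has a median of -0.5 kcal/mol for that change, with eight of ten from -2.0 kcal/mol to +0.8 kcal/mol: this step lies inside that span. In the median the class hardly moves, by -0.5 kcal/mol: what matters is the allowance; for a next step computed alike expect the barrier at ωB97M-V/def2-TZVP within 1.5 kcal/mol of its barrier at M06-2X/def2-TZVP plus the class's median: eight of ten or more of the counted steps lay inside. Taken as it is, this step's barrier at M06-2X/def2-TZVP misses the one at ωB97M-V/def2-TZVP by 0.4 kcal/mol; the sum with the median, 91.6 kcal/mol, is 0.1 kcal/mol off, within the allowance. This step is one of the 53 steps counted.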